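In `CO/[CH:9]=[CH:5]/[CH:4]=[CH2:1]` a methoxy group sits on C9, one end of the chain of four carbons, and the other end, C1, is a methylene end carrying no substituent. The inner carbons C5 and C4, next to these ends, carry hydrogen alone. In `N#C[CH:3]=[CH2:7]` a cyano group sits on C3, and its partner in the double bond, C7, is a methylene end. The step as drawn reads `CO/[CH:9]=[CH:5]/[CH:4]=[CH2:1].N#C[CH:3]=[CH2:7]>>CO[C@H:9]1[CH:5]=[CH:4][CH2:1][C@H:3](C#N)[CH2:7]1`. As drawn, from left to right, this step is a Diels-Alder reaction. Two bonds form, C1-C3 and C9-C7, each joining an end of the chain to one alkene carbon. C1-C4, C5-C9 and C3-C7 each drop to a single bond, and C4-C5 rises to a double bond. At the saddle point the reacting atoms form a ring of six atoms, and its shape is exo, with the cyano group as the reference group. The product `CO[C@H:9]1[CH:5]=[CH:4][CH2:1][C@H:3](C#N)[CH2:7]1` is a six-membered carbon ring. In it C9 bears the methoxy group and a hydrogen, C3 bears the cyano group and a hydrogen, and both are drawn as stereocentres; C7 stands between them as a ring methylene, and C1 is a ring methylene next to C3. In this class two molecules meet at the saddle point; level, geometries and harmonic frequencies: B3LYP-D3(BJ)/def2-SVP, gas phase; both barriers count from the separated molecules. Zero-point energy is what a molecule's vibrations keep at absolute zero; a barrier takes in its change from starting point to saddle point. +1.5 kcal/mol: that is the correction of this step, whose barrier is 14.7 kcal/mol in electronic energy and 16.2 kcal/mol with zero-point energy. The class is counted over 3,922 steps: their median correction is +1.7 kcal/mol, and four in five of them fall between +1.3 kcal/mol and +2.1 kcal/mol; the step told here lies inside that range. A margin of 0.4 kcal/mol around the electronic barrier plus 1.7 kcal/mol took in at least four in five of these steps: keep it for a further step. Applied here the rule yields 16.4 kcal/mol, the calculation 16.2 kcal/mol; that leaves 0.2 kcal/mol, which is inside the margin.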